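`C=[C:8]=[CH2:9].C=C(C)[C:7](=O)[CH3:3]`

Take the bonds C9-C7, C3-C8, C3-C7 and C9-C8, and read them off the reaction as drawn: `C=[C:8]=[CH2:9].C=C(C)[C:7](=O)[CH3:3]>>C=C(C)[C:7](=O)[CH2:9][C:8](=C)[CH3:3]`. This step is classed by the bonds that change in it: two carbon-carbon bonds form, a carbon-carbon bond breaks and a carbon-carbon double bond becomes a single bond; the other members are steps that start from two molecules, taken from a public data set and computed anew, that share this pattern. Of a structure only the changing bonds, and which of them have an atom in common, decide on membership; 10 non-hydrogen atoms is the largest member's size.

What are the two molecules? The one with C8 and C9 is allene, three carbons in a row joined by two double bonds: C8 is the central carbon, with no hydrogen on it, and C9 is one of its two methylene ends. The other molecule is a ketone. Its carbonyl carbon C7 carries the oxygen, an isopropenyl group and a methyl group whose carbon is C3. Which bond is lost? C3-C7, the single bond from that methyl carbon to the carbonyl carbon, breaks. Where do those two carbons bind? Both bind to the allene: C9-C7 forms between the methylene end and the carbonyl carbon, and C3-C8 forms between the methyl carbon and the central carbon. The double bond C9-C8 drops to a single bond. At the saddle point C3, C7, C8 and C9 form a ring of four atoms. And what is new in `C=[C:8]([CH3:3])[CH2:9][C:7](=O)C(=C)C`? C7 now bears C9 as a methylene group, C9 has C7 and C8 as its carbon neighbours, and C8 bears the methyl group of C3 beside its remaining double bond.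

Both barriers count from the separated molecules, at B3LYP-D3(BJ)/def2-SVP, with geometries and harmonic frequencies of that level, as ideal gases at 298.15 K and 1 atm each; in this class two molecules meet at the saddle point. Three terms lead from the electronic barrier to the free energy of activation: zero-point energy, thermal enthalpy, and minus the temperature times the entropy, each as a change. This step's barrier: 73.4 kcal/mol in electronic energy, 85.5 kcal/mol in free energy; the correction is +12.1 kcal/mol. At the saddle point the two partners travel and tumble as one body; the free motion that is lost shows in the entropy term, +12.8 kcal/mol by itself. Over 186 counted steps of the class: a median correction of +13.8 kcal/mol, +12.2 kcal/mol to +15.2 kcal/mol for four in five; this step's correction lies under that range. A margin of 1.6 kcal/mol around the electronic barrier plus 13.8 kcal/mol took in at least four in five of these steps: keep it for a further step. 73.4 kcal/mol plus 13.8 kcal/mol makes 87.2 kcal/mol; computed: 85.5 kcal/mol; the gap, 1.7 kcal/mol, lies outside the margin.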